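Let us begin with what the forecaster had on its page: the two structures, the bonds that change, the level and the medium. It had no energy, no distance and no orbital from the calculation. We put the same drawing on the board, with its labels: `C[C:3](C)=[N+:7]=[N-:5].CC(C)[C:8]#[C:6]C>>CC(C)[C:8]1=[C:6](C)[C:3](C)(C)[N:7]=[N:5]1`.

As drawn, from left to right, this step is a 1,3-dipolar cycloaddition of a diazo compound to an alkyne.

For the names we use from here on, partner A is `C[C:3](C)=[N+:7]=[N-:5]`, which bears C3, N5 and N7, and partner B is `C[C:6]#[C:8]C(C)C`, which bears C6 and C8.

Let us walk along the atoms. C3 carries two methyl groups and stands at one end of a chain of three atoms, C3, N7 and N5, with a formal positive charge on N7 and a formal negative charge on N5. C6 carries a methyl group, C8 carries an isopropyl group, and a triple bond joins the two. In the product C3-C6 and N5-C8 are new bonds, and they close a ring of five atoms: C3, N7, N5, C8 and C6. C3-N7 drops to a single bond there, and C6-C8 drops to a double bond.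

Now we follow how the forecaster thought. The forecaster reasoned that the two methyl groups on C3 would raise the filled orbital of the dipole and make it a better nucleophilic partner. It judged that an alkyne with only alkyl groups would be an unattractive partner for that orbital, and it concluded that the orbital match would be mediocre. The forecaster also thought that the isopropyl group on C8 and the methyl groups on C3 would push the barrier higher. The forecaster concluded that the barrier would sit where unactivated partners sit.

For the saddle point the forecaster expected C3-C6 to be the more advanced bond, since it would join the nucleophilic diazo carbon to the methyl-bearing alkyne carbon. It expected N5-C8 to trail, since it would reach the isopropyl-bearing carbon through the weaker lobe of the terminal nitrogen. Both distances should still be well beyond their final values, and the reaction should release much energy. The forecaster concluded from this that the transition state would stand in the middle of the path.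

Now we turn to the calculation. Unless something else is named, barriers are counted from the complex of the two partners and given in free energy (harmonic, 1 M), in the gas phase, at B3LYP-D3(BJ)/def2-TZVP//B3LYP-D3(BJ)/def2-SVP.

How high is the climb? In the calculation, one set of structures, the saddle point and the minima on both sides as optimised at B3LYP-D3(BJ)/def2-SVP, gives a barrier in free energy (harmonic, 1 M) above the complex of the two partners in the gas phase of 21.4 kcal/mol at B3LYP-D3(BJ)/def2-SVP, 22.9 kcal/mol at M06-2X/6-311+G(d,p), 20.7 kcal/mol at PBE0-D3(BJ)/def2-SVP, 23.9 kcal/mol at ωB97X-D/6-311+G(d,p) and 22.2 kcal/mol at B3LYP-D3(BJ)/def2-TZVP. The blind forecast of 26.0 kcal/mol for the barrier in free energy (harmonic, 1 M) above the complex of the two partners at B3LYP-D3(BJ)/def2-TZVP//B3LYP-D3(BJ)/def2-SVP in the gas phase turned out 3.8 kcal/mol too high.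

We look at the frontier orbitals next. Between the two partners, the gap from the HOMO of partner A to the LUMO of partner B at B3LYP-D3(BJ)/def2-SVP, 6.6 eV, is larger than the gap from the HOMO of partner B to the LUMO of partner A at B3LYP-D3(BJ)/def2-SVP, 5.7 eV. Across the step the calculation has a reaction energy of -36.4 kcal/mol at B3LYP-D3(BJ)/def2-TZVP//B3LYP-D3(BJ)/def2-SVP in the gas phase, in free energy (harmonic, 1 M), between the minima at the two ends of the path.

What does the saddle point look like? The optimised structure has C3-C6 measuring 2.33 Å at the transition state. The forecast of 2.25 Å for C3-C6 turned out 0.08 Å too short, which counts as a hit. The calculation also has N5-C8 measuring 2.29 Å. The forecast of 2.45 Å for N5-C8 turned out 0.16 Å too long. For scale, the computed structure has C3-C6 measuring 1.51 Å at the product end of the path and N5-C8 measuring 1.44 Å.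

How far have the bonds travelled? The charges are IAO charges and the bond orders are of Wiberg's kind, in the IAO basis, at B3LYP-D3(BJ)/def2-SVP. The two new bonds show C3-C6 with a bond order of 0.26 at the transition state and N5-C8 with a bond order of 0.25. In the same structure we read C3-N7 with a bond order of 1.29, C6-C8 with a bond order of 2.51 and N7-N5 with a bond order of 2.26. Charge shifts as well: partner A has given up 0.09 e of charge at the transition state, and partner B has taken up 0.09 e of charge at the transition state. Let us write the progress on the board: C3-C6 has made 27% of its change in bond order at the transition state, and N5-C8 has made 23% of its change in bond order. On average the two forming bonds stand at 25% of their change in bond order, with a synchronicity of 0.92 at the transition state. As for the place of the saddle point on the path, the blind forecast that the transition state would be central does not hold: the transition state is early. For steps of this kind the more reliable ωB97M-V/def2-TZVP puts the reaction energy about 8 kcal/mol lower than B3LYP-D3(BJ)/def2-TZVP does, which would make it about -44 kcal/mol in free energy for this step.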